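The secondary amine `C[CH2:5][CH:3](C)[NH:1][CH3:9]` has three groups on N1: a hydrogen, the methyl carbon C9 and the carbon C3. C3 bears a hydrogen, a methyl group and an ethyl group, whose methylene carbon C5 is directly bonded to C3. C9 carries three hydrogens, one of them named H9. With these labels the step is `C[CH2:5][CH:3](C)[NH:1][CH3:9]>>C[CH-:3][NH+:1]=[CH2:9].C[CH3:5]`. Steps of two public data sets, computed anew, with the same pattern of forming, breaking and order-changing bonds between the same elements make up its class. One reactant gives two products, and the molecule divides at C3-C5. C3-C5 breaks and C9-H9 breaks, and C5-H9 forms in the same step. H9 passes from C9 to C5 by this exchange. At the saddle point the reacting atoms C3, C5, H9, C9 and N1 form a ring of five atoms. C5 held two hydrogens in the reactant; with H9 it holds three, and the ethyl group leaves as ethane, `CC`. Neither methyl group of the carbon chain, nor the hydrogen on N1, nor the hydrogen on C3 has a bond among those that change. The other product is `[CH2:9]=[NH+:1][CH-:3]C`. What is new in it is the double bond: C9-N1 rises to a double bond, and C9 is now a methylene end with two hydrogens. N1 bears a formal positive charge and C3 a formal negative charge, and the net charge of the molecule is zero, as in the reactant. C3 now has three substituents: N1, its methyl group and its hydrogen. Counted from the minimum at the reactant end of the path: electronic energies, gas phase, geometries from B3LYP-D3(BJ)/def2-SVP throughout. This step's barrier reads 74.3 kcal/mol at B3LYP/def2-SVP and 74.4 kcal/mol at B3LYP-D3(BJ)/def2-SVP, a move by +0.1 kcal/mol. Eight of ten of the 79 steps of its class computed alike show a move between -0.6 kcal/mol and +0.7 kcal/mol, with a median of -0.2 kcal/mol: this step lies inside that span. Between B3LYP/def2-SVP and B3LYP-D3(BJ)/def2-SVP the class's median move is small, -0.2 kcal/mol: on a next step of this class computed alike it is the allowance that counts: 0.9 kcal/mol around the barrier at B3LYP/def2-SVP with the median added, as in eight of ten or more of these steps. For this step too the sum came within the allowance: 74.1 kcal/mol, 0.3 kcal/mol from its barrier at B3LYP-D3(BJ)/def2-SVP; taken as it is, the barrier at B3LYP/def2-SVP misses that at B3LYP-D3(BJ)/def2-SVP by 0.1 kcal/mol; this step is one of the 79 steps counted. This step's barrier is better taken from ωB97M-V/def2-TZVP, which on the same geometries gives 83.0 kcal/mol.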